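Two bonds have to be made in `COc1ccc([C:8]#[N+:9][N-:7]C)cc1.Br[C:1]#[CH:5]>>COc1ccc(-[c:8]2[n:9][n:7](C)[cH:5][c:1]2Br)cc1`, and none has to be broken outright: C8-C1 forms between the carbon end of a three-atom chain and the alkyne carbon that bears bromine, and N7-C5 forms between the nitrogen end of that chain and the alkyne carbon that bears hydrogen. The chain is the reacting part of the first molecule, which is neutral overall and carries separated formal charges: C8 is drawn triply bonded to N9, N9 carries the formal positive charge, and N7, singly bonded to N9, carries the formal negative charge. C8 bears a benzene ring with a methoxy group in the para position, and N7 bears a methyl group. The second molecule is bromoacetylene, a two-carbon alkyne with a triple bond between C1 and C5, bromine on C1 and hydrogen on C5. The product holds a new five-membered ring of two adjacent nitrogen atoms and three carbon atoms. Its ring bonds include C8-N9 and C1-C5, each drawn as a triple bond in the reactants, and it carries no formal charges. On the ring, the bromine on C1 stands next to the benzene ring on C8, and the hydrogen on C5 next to the methyl group on N7. 31 reactions that we have computed ourselves make up a card (the numbers of one class's reactions, counted together) of this reaction's class: each is, as drawn, a 1,3-dipolar cycloaddition of a nitrile imine to an alkyne; all of them pair a nitrile imine with a terminal alkyne; the card takes, of each reaction, the path that bonds the substituted carbon of the alkyne to the carbon end of the dipole. A barrier counts from the complex of the two partners; all energies are electronic, at ωB97M-V/def2-TZVP//B3LYP-D3(BJ)/def2-SVP in the gas phase. 12.0 kcal/mol is the card's median barrier, and 9.3 kcal/mol to 14.0 kcal/mol holds eight of ten of its barriers. Tried on its own members, each left out in turn, the median of the others misses the calculated barrier by 1.7 kcal/mol on the mean; 65% of these estimates lie within two kcal/mol. Left out in its turn, this reaction is given 12.0 kcal/mol. This reaction's barrier from the calculation itself is 11.8 kcal/mol. This reaction's barrier falls inside the span of eight of ten of the card's barriers. Estimate and calculation lie 0.2 kcal/mol apart, the estimate too high; on the mean the card errs by 1.7 kcal/mol, so this miss is the smaller. At the saddle point, in eight of ten of the card's reactions C8-C1 measures between 2.32 Å and 2.47 Å; the card's estimate is 2.37 Å, the calculated length 2.44 Å; in eight of ten of the card's reactions N7-C5 measures between 2.27 Å and 2.48 Å; the card's estimate is 2.39 Å, the calculated length 2.40 Å.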